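`C[Si](C)(C)C[n:7]1[n:4][c:1](C)[o:8][c:3]1=O>>C[Si](C)(C)C[N-:7][N+:4]#[C:1]C.O=[C:3]=[O:8]`

`CC(=O)c1ccc(-[n:7]2[n:4][c:1](C)[o:8][c:3]2=O)cc1>>CC(=O)c1ccc([N-:7][N+:4]#[C:1]C)cc1.O=[C:3]=[O:8]`

The two reactions shown share their class: either one, taken from left to right as drawn, is a loss of carbon dioxide from a 1,3,4-oxadiazol-2(3H)-one to a nitrile imine.

One change separates the two: the group on N7. In the (trimethylsilyl)methyl member, N7 carries a methylene carbon with a trimethylsilyl group on it. In the 4-acetylphenyl member, N7 is bonded straight to a benzene ring, with the acetyl group para to N7.

Each left-hand side is one molecule holding a five-membered ring. Ring order: N7, N4, C1, O8, C3, then back to N7, with a carbonyl oxygen outside the ring on C3. Each right-hand side is two molecules: the nitrile imine, with the chain N7, N4, C1, and carbon dioxide, which holds C3 and O8.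

Two ring bonds are gone in both reactions: C1-O8 and N7-C3. No pair of atoms is bonded on the right-hand side that was unbonded on the left. What the right-hand side has new are multiple bonds: C1-N4, the ring double bond, is a triple bond there, and C3-O8 rises to a double bond. N4 now has a formal plus charge and N7 a formal minus charge.

Placement of the changed group: on both sides it stands on N7 itself, an atom whose bond to C3 is gone. On the left that is a ring nitrogen; on the right it is the negative end of the nitrile imine. The silicon is one atom away from N7, and the acetyl group is across the benzene ring from it.

The four numbers rest on the structures optimised at B3LYP-D3(BJ)/def2-SVP, on which the harmonic frequencies are computed at the same level; one definition serves both members: right-hand side less left-hand side, taken between the separate, relaxed molecules of the two sides; lower means more negative or less positive, and a lower member is named only where the two differ by more than 1.0 kcal/mol; the level B3LYP-D3(BJ)/def2-SVP and the gas phase are common to the four reaction energies; the conditions behind a free energy are an ideal gas at 1 atm for each molecule, and 298.15 K; both reactions split one molecule into two; the entropy gained with the new free motion enters only the free energy, with a minus sign.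

In electronic energy the reaction energy of the (trimethylsilyl)methyl member is 50.4 kcal/mol and that of the 4-acetylphenyl member 43.5 kcal/mol, so that the 4-acetylphenyl member lies 6.9 kcal/mol lower.

The (trimethylsilyl)methyl member's reaction energy in free energy amounts to 34.0 kcal/mol, the 4-acetylphenyl member's to 27.0 kcal/mol: the 4-acetylphenyl member is lower in reaction energy by 7.0 kcal/mol.

The difference, the 4-acetylphenyl member's reaction energy less the (trimethylsilyl)methyl member's, is what a formal exchange would cost or give: the 4-acetylphenyl member's reaction forwards together with the (trimethylsilyl)methyl member's backwards.

As the kind of energy changes, the (trimethylsilyl)methyl member's reaction energy shifts by -16.4 kcal/mol, the 4-acetylphenyl member's by -16.5 kcal/mol; the difference reads -6.9 kcal/mol in electronic energy and -7.0 kcal/mol in free energy and so changes by 0.1 kcal/mol.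

In this class, where 86 pairs of 41 reactions are counted, this change of the kind of energy shifts a reaction energy by 16.4 kcal/mol and the difference within a pair by 0.3 kcal/mol, median sizes; in eight pairs out of ten the difference changes by at most 0.7 kcal/mol; 49 pairs can be ranked in electronic energy, and in free energy the ranking is unchanged in 44, reversed in none and lost, as too close, in 5; that count includes this pair.

If the pair is a new one of this class, the difference in electronic energy is kept as the estimate in free energy, with 0.7 kcal/mol either way covering eight cases out of ten; the ranking is kept in 44 of 49 ranked pairs; single reaction energies are shifted at least twice as much, 16.4 kcal/mol against 0.3 kcal/mol in the median; whether the harmonic treatment is right in itself, these counts do not say.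

The rule, applied to this pair, misses by 0.1 kcal/mol, within the 0.7 kcal/mol allowed; and the 4-acetylphenyl member keeps the lower reaction energy from electronic energy to free energy.

How often such an estimate holds was counted on some computed cases of the class; for further cases it may hold less often.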